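The step as drawn is `c1c2c(cc(OC)c1OC)C(=O)O/C2=C\c1cc(c(OC[CH:2]=[CH2:8])[c:5]c1)N1CCCCC1>>O1C(=O)c2cc(OC)c(cc2/C1=C/c1c[c:5]2c(OC[C@@H:2]2[CH2:8])c(N2CCCCC2)c1)OC`. C5 is a ring carbon of the aryl group, with an open valence and no hydrogen. One ring neighbour of C5 bears a hydrogen. The other bears the oxygen of the allyloxy group, and the ring carbon beyond that one carries the piperidine ring. The oxygen is joined through a methylene group to C2, the inner carbon of the allyl double bond. C8 is the terminal methylene carbon of that double bond.

Read left to right, the step is a five-membered ring closure by an aryl radical on an allyl group.

Which bonds have to change? C2-C5 forms and closes the new ring, which also holds the methylene carbon, the oxygen and the oxygen-bearing ring carbon. C8-C2 becomes a single bond. In the product, C8 is a methylene carbon with the open valence, attached to C2 outside the new ring.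

How long are these two bonds at the saddle point? The computed structure has C2-C5 at 2.33 Å at the transition state, with C8-C2 measuring 1.34 Å in the transition structure. The allyl double bond of the reactant appears with a C8-C2 length of 1.32 Å at the reactant end of the path. The closed ring has C2-C5 measuring 1.52 Å at the path's product end, next to a C8-C2 distance of 1.48 Å at the end of the path.

How high does the barrier lie, and where does the step finish? For the energies, gas-phase free energy (298 K and 1 atm, low modes after Grimme) is meant, measured from the minimum on the reactant side. The neural network potential OrbMol v2 yielded the energies and geometries. The ring closure has a 3.0 kcal/mol barrier. The step comes out with a -33.9 kcal/mol reaction energy from start to end of the path. The path began from a single starting conformer. The potential imitates ωB97M-V/def2-TZVPD.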